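A: Take `C[N@@+:9](c1cccc(C#N)c1)([CH2:4][C:5]#[CH:7])[O-:3]>>C[N:9](c1cccc(C#N)c1)[O:3][CH:7]=[C:5]=[CH2:4]`: C7-O3 has to form and C4-N9 has to break.

B: And the carbon frame between those two bonds?

A: C5-C4 rises to a double bond, and C7-C5, drawn triple on the left, stands double on the right. N9 carries a positive formal charge and O3 a negative one on the left; both are neutral on the right.

B: What class of step is that?

A: As drawn, from left to right, this step is a [2,3] shift of propargylamine N-oxides to O-allenyl hydroxylamines.

B: Then how high is the saddle point, what kind of energy do we quote, and where does the count start?

A: We need a convention for that: unless something else is named, an energy here is an electronic energy at ωB97M-V/def2-TZVP on geometries from B3LYP-D3(BJ)/def2-SVP in the gas phase and a barrier is counted from the reactant at its lowest located minimum. The step then has a 22.5 kcal/mol barrier in electronic energy above the reactant at its lowest located minimum at ωB97M-V/def2-TZVP//B3LYP-D3(BJ)/def2-SVP in the gas phase.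

B: That is the bare electronic energy. What comes with zero-point energy?

A: The step carries a 20.8 kcal/mol barrier in electronic energy with zero-point energy above the reactant at its lowest located minimum at ωB97M-V/def2-TZVP//B3LYP-D3(BJ)/def2-SVP in the gas phase.

B: And enthalpy?

A: Here the calculation arrives at a 20.9 kcal/mol barrier in enthalpy above the reactant at its lowest located minimum at ωB97M-V/def2-TZVP//B3LYP-D3(BJ)/def2-SVP in the gas phase.

B: Free energy next, and how are the low modes treated?

A: The harmonic treatment yields a 20.5 kcal/mol barrier in free energy (harmonic, 1 atm) above the reactant at its lowest located minimum at ωB97M-V/def2-TZVP//B3LYP-D3(BJ)/def2-SVP in the gas phase. Grimme's treatment of the low modes yields a 20.7 kcal/mol barrier in free energy (low modes after Grimme, 1 atm) above the reactant at its lowest located minimum at ωB97M-V/def2-TZVP//B3LYP-D3(BJ)/def2-SVP in the gas phase.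

B: What is a standard state, again?

A: The standard state of a free energy is the reference concentration or pressure assigned to each species. Moving to the molar one, the harmonic treatment comes to a 20.5 kcal/mol barrier in free energy (harmonic, 1 M) above the reactant at its lowest located minimum at ωB97M-V/def2-TZVP//B3LYP-D3(BJ)/def2-SVP in the gas phase. Grimme's treatment comes to a 20.7 kcal/mol barrier in free energy (low modes after Grimme, 1 M) above the reactant at its lowest located minimum at ωB97M-V/def2-TZVP//B3LYP-D3(BJ)/def2-SVP in the gas phase.

B: Each of these starts from the lowest minimum of the reactant. Is there another zero?

A: The minimum at the reactant end of the path is a starting point of its own. Counted from there, the step has a 20.9 kcal/mol barrier in electronic energy above the minimum at the reactant end of the path at ωB97M-V/def2-TZVP//B3LYP-D3(BJ)/def2-SVP in the gas phase.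

B: Where does the step lead?

A: The step has a reaction energy that comes to -27.5 kcal/mol in electronic energy between the minima at the two ends of the path at B3LYP-D3(BJ)/def2-SVP in the gas phase. It also has a reaction energy that comes to -19.2 kcal/mol in electronic energy between the minima at the two ends of the path at ωB97M-V/def2-TZVP//B3LYP-D3(BJ)/def2-SVP in the gas phase.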